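In the reactant `C[CH:9]([N:3](N)[N:6]=O)[CH3:4]` the carbon C9 carries a hydrogen, two methyl groups and the nitrogen N3. One of these methyl groups is C4. N3 bears an amino group and the nitroso nitrogen N6, which is doubly bonded to oxygen. The products are `C/[CH:9]=[N:3]\N` and `O=[N:6][CH3:4]`. To reach them, the methyl carbon must change its partner: C9-C4 breaks, and C4-N6 forms. The link between the two fragments, N3-N6, breaks as well, and C9-N3 rises to a double bond. The reacting atoms C9, C4, N6 and N3 are joined into a ring of four atoms at the transition state.

From the structures alone, the forecaster reasoned that a saturated methyl carbon should be an unwilling migrating group, since it was thought to lack an orbital that could bridge two centres comfortably. The forecaster argued that the geometry at the top would have the methyl group partly detached from one centre and only weakly tied to the other, so the activation was expected to be large for a shift of this kind. The forecaster thought that the growing double bond at C9 would push the methyl group out, so C9-C4 was expected to change before C4-N6. The new bond was expected to close only once the methyl group had largely left. The forecaster pictured partial bonds on both sides of the migrating carbon, so the transition state was expected to be central. The forecaster assumed that the cleavage between the two nitrogens would run ahead of the methyl transfer, so the path was expected to show two stages.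

Two conventions come before the numbers. For the energies, barriers are counted from the minimum at the reactant end of the path; unless something else is named they are given in electronic energy, in the gas phase, at B3LYP-D3(BJ)/def2-SVP. For the bonding, the bond orders are of Wiberg's kind, in the IAO basis.

The path is now followed from the reactant end, with attention to the three distances around the migrating methyl carbon and the nitroso nitrogen. In the calculation, at 26% of the stretch of the path in which the bonds change the electronic energy at B3LYP-D3(BJ)/def2-SVP in the gas phase is 44.3 kcal/mol above the minimum at the reactant end of the path, with C4-N6 at 2.40 Å (bond order 0.04), C9-C4 at 1.68 Å (0.95), N3-N6 at 1.73 Å (0.74). The next thing to look for is the top of the profile. The climb comes out as a barrier of 76.0 kcal/mol in electronic energy above the minimum at the reactant end of the path at B3LYP-D3(BJ)/def2-SVP in the gas phase, and a single-point energy on the same geometry gives a barrier of 81.5 kcal/mol in electronic energy above the minimum at the reactant end of the path at ωB97M-V/def2-TZVP//B3LYP-D3(BJ)/def2-SVP in the gas phase. On the height, the blind forecast of 55.0 kcal/mol for the barrier in electronic energy above the minimum at the reactant end of the path at B3LYP-D3(BJ)/def2-SVP in the gas phase lies 21.0 kcal/mol under the calculated value. Where does this summit stand among the bond changes? The transition state lies at 55% of the stretch of the path in which the bonds change. The blind forecast that the transition state would be central holds: judged by how far the bond changes have come, the transition state is central.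

Beyond the summit the same three distances are read again near the product end, where the methyl carbon belongs to the nitroso fragment. There at 99% of the stretch of the path in which the bonds change the electronic energy at B3LYP-D3(BJ)/def2-SVP in the gas phase is 41.1 kcal/mol above the minimum at the reactant end of the path, with C4-N6 at 1.60 Å (bond order 0.93), C9-C4 at 2.73 Å (0.01), N3-N6 at 2.29 Å (0.08). Regarding the form of the profile between these points, the blind forecast that the path would run in two stages does not hold: the path has a single stage. The sequence of the two bonds at the methyl carbon remains: the forecast that C9-C4 would change before C4-N6 along the path stays open: the calculation does not settle it.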